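B: What has to happen to the bonds in `Fc1ccc(/[N:4]=[CH:9]/c2cccc(F)c2C(F)(F)F)cc1.C/[CH:10]=[CH:3]/[N:7]1CCC[C@H]1[C:8](=O)[OH:5]>>C[C@H:10]([C@@H:9](c1cccc(F)c1C(F)(F)F)[NH:4]c1ccc(F)cc1)/[CH:3]=[N+:7]1/CCC[C@H]1[C:8](=O)[O-:5]`? The numbers come from OrbMol v2, a neural network potential.

A: Two bonds form and one breaks. C9-C10 forms, joining the enamine carbon to the imine carbon. N4-H5 forms, and H5-O5 breaks: in the reactants H5 is bonded to O5 of the carboxylic acid group, and in the product it is bonded to N4.

The reaction is an addition of a proline enamine to an imine.

Now look at what surrounds the reacting atoms. C9 carries a hydrogen and an aryl ring bearing a fluorine and a trifluoromethyl group. N4 carries a phenyl ring with a fluorine of its own. C10 carries a methyl group and is joined to C3, and C3 is bonded to the proline nitrogen N7. The proline ring has five members. A ring carbon next to N7 carries the acid group, with C8 bonded to O5.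

The Wiberg bond orders come from GFN2-xTB.

As drawn, C3-C10 drops to a single bond, N7-C3 rises to a double bond, and N4-C9 drops to a single bond. The product carries a positive charge on N7 and a negative charge on O5's carboxylate group.

How long are the three reacting bonds at the transition state? Is H5 closer to O5 or to N4? How far has each bond changed there?

The transition state has C9-C10 at 2.44 Å and N4-H5 at 1.06 Å and H5-O5 at 1.62 Å at the transition state. The same structure has a C9-C10 bond order of 0.20, an N4-H5 bond order of 0.78 and an H5-O5 bond order of 0.10. Around these bonds it shows a C3-C10 bond order of 1.53 and an N7-C3 bond order of 1.31. At the remaining two bonds the optimised structure has an N4-C9 bond order of 1.44 and an O5-C8 bond order of 1.39.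

How high does this transition state lie, and where does the step finish?

Read free energy (Grimme, 1 M), gas phase, counted from the separated molecules, where nothing else is named.

For this step the calculation finds a barrier of 22.5 kcal/mol. Only one starting conformer was followed. On the product side comes a 3.6 kcal/mol reaction energy, between the separate, relaxed molecules of the two sides. A class correction from DFT has the saddle point lowered by three tenths of a kcal/mol. The potential's model is ωB97M-V/def2-TZVPD.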